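`CC[C:8](C)=[N+:5]=[N-:3].FC[C:6]#[CH:7]`

Start with the ring. Five atoms end up in it: C8, N5 and N3 from the diazo compound `CC[C:8](C)=[N+:5]=[N-:3]`, and C6 and C7 from the alkyne `FC[C:6]#[CH:7]`. C8 carries a methyl and an ethyl group and is bonded to N5, and N5 is bonded to the terminal nitrogen N3. On the alkyne, C6 bears the fluoromethyl group and C7 bears a hydrogen. The two ends of the three-atom unit, C8 and N3, each have to bond to one alkyne carbon. There are two ways to pair them up, and that is the whole fork.

Way one is the substituted carbon at nitrogen path: `CC[C:8](C)=[N+:5]=[N-:3].FC[C:6]#[CH:7]>>CC[C@:8]1(C)[N:5]=[N:3][C:6](CF)=[CH:7]1`. Here C8-C7 forms and N3-C6 forms. Reading round the ring of `CC[C@@:8]1(C)[CH:7]=[C:6](CF)[N:3]=[N:5]1` from C8 gives N5, N3, then C6 with its fluoromethyl group, then C7, which closes back onto C8. Way two is the substituted carbon at carbon path: `CC[C:8](C)=[N+:5]=[N-:3].FC[C:6]#[CH:7]>>CC[C@@:8]1(C)[N:5]=[N:3][CH:7]=[C:6]1CF`. Here C8-C6 forms and N3-C7 forms. Reading round `CC[C@@:8]1(C)[N:5]=[N:3][CH:7]=[C:6]1CF` from C8 gives N5, N3, C7, then C6 with the fluoromethyl group, and C6 is bonded to C8. In each drawing C8-N5 drops to a single bond, and the triple bond between C6 and C7 ends as a ring double bond. The two products are isomers, and they differ in the ring neighbour of the carbon with the fluoromethyl group: N3 in one, C8 in the other.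

One convention for the bond talk below: the bond orders are of Wiberg's kind, in the IAO basis, at B3LYP-D3(BJ)/def2-SVP. Open questions for this pair: How far have the new bonds come at each transition state? Do the two new bonds of a path keep pace with each other? How high is each barrier, and what is the gap between them? Do the two products differ in energy?

Both transition states have the reacting atoms in a ring of five atoms. Take the pairing of C8 with C7 and N3 with C6: the optimised structure has C8-C7 at 2.22 Å and N3-C6 at 2.43 Å at the transition state of the substituted carbon at nitrogen path. The two forming bonds have made 23% of their change in bond order on average. Now the other pairing, C8 with C6 and N3 with C7. Its saddle point has C8-C6 at 2.34 Å and N3-C7 at 2.25 Å at the transition state of the substituted carbon at carbon path. The two forming bonds have made 25% of their change in bond order on average.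

Next, the heights of the two saddle points. What follows is electronic energy at ωB97M-V/def2-TZVP on geometries from B3LYP-D3(BJ)/def2-SVP in the gas phase, with each barrier counted from the separated molecules, wherever nothing else is named. Setting the two paths side by side in the calculation, going from the substituted carbon at nitrogen path to the substituted carbon at carbon path raises the barrier in electronic energy above the separated molecules at ωB97M-V/def2-TZVP//B3LYP-D3(BJ)/def2-SVP in the gas phase by 3.5 kcal/mol, from 7.7 kcal/mol to 11.2 kcal/mol. The substituted carbon at nitrogen path is favoured over the substituted carbon at carbon path, of the paths computed.

Now the two transition states next to each other, one question at a time. How far have the forming bonds come overall? The mean share of their change in bond order that the two forming bonds have made at the transition state of the substituted carbon at nitrogen path, 23%, and that at the transition state of the substituted carbon at carbon path, 25%, are about the same. As for the position along the path, the transition state is early in both paths. How even is the bond making within each path? The synchronicity at the transition state of the substituted carbon at carbon path, 0.97, is larger than that at the transition state of the substituted carbon at nitrogen path, 0.78. Looking inside the second pairing, C8-C6 and N3-C7 are about equally far along at the transition state of the substituted carbon at carbon path.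

Then the two isomeric products from the start of these notes: the reaction energy in electronic energy between the separate, relaxed molecules of the two sides at ωB97M-V/def2-TZVP//B3LYP-D3(BJ)/def2-SVP in the gas phase on the substituted carbon at nitrogen path, -62.6 kcal/mol, and that on the substituted carbon at carbon path, -62.3 kcal/mol, are about the same. Worth keeping beside the gap, for later reading: the barrier in electronic energy above the separated molecules at B3LYP-D3(BJ)/def2-SVP in the gas phase on the substituted carbon at nitrogen path, 4.7 kcal/mol, is lower than that on the substituted carbon at carbon path, 8.1 kcal/mol.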